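`C[C:1]#[N+:7][O-:9].C[C:5](C)=[CH:2]Cl`

Notes to self on this one. Ring of the reacting atoms at the saddle point: five atoms, C1, N7, O9, C5 and C2, in the step `C[C:1]#[N+:7][O-:9].C[C:5](C)=[CH:2]Cl>>C[C:1]1=[N:7][O:9][C:5](C)(C)[C@@H:2]1Cl`.

Take the partners one at a time. The nitrile oxide `C[C:1]#[N+:7][O-:9]` is a short chain of three heavy atoms that carries a methyl group on C1. C1 is joined to N7 by a triple bond, N7 has the formal plus charge, and O9 on the far end has the formal minus charge. The open ends of that chain are C1 and O9. The alkene `C[C:5](C)=[CH:2]Cl` has its double bond between C2 and C5. C5 carries two methyl groups, and C2 carries the chlorine and one hydrogen.

Now pair the ends. The labels join C1 to C2 and O9 to C5, so the oxygen lands on the carbon with the two methyl groups, and the carbon with the chlorine lands next to C1. Two bonds form, C1-C2 and O9-C5, and both belong to this one step. C2-C5 drops to a single bond. C1-N7 is triple in the reactant as drawn and double in the product as drawn. N7-O9 is drawn single on both sides. The formal charges on N7 and O9 are gone in the product as drawn.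

Check the product `C[C:1]1=[N:7][O:9][C:5](C)(C)[C@@H:2]1Cl`: it has a five-membered ring with one oxygen and one nitrogen bonded to each other. The methyl group on C1 stays where it was, and so do the two on C5. The chlorine stays on C2, which now has four different groups and is drawn as a single stereocentre.

Energies are electronic, at B3LYP-D3(BJ)/def2-SVP; the barrier is counted from the complex of the two partners; each number in a solvent rests on single points at the gas-phase geometries and is set against the gas phase; 0.5 kcal/mol or less counts as about the same. The calculation gives this step a barrier of 19.0 kcal/mol in the gas phase. The conductor-like model raises the barrier by 0.1 kcal/mol in acetonitrile and raises it by 0.1 kcal/mol in toluene: both count as about the same as in the gas phase. SMD lowers the barrier by 0.1 kcal/mol in acetonitrile and raises it by 0.2 kcal/mol in toluene: both count as about the same as in the gas phase. The conductor-like model and SMD lie within 0.5 kcal/mol of each other in the barrier, for each solvent. Charges are IAO charges. The labelled atoms are the nitrile carbon C1, its nitrogen N7 and oxygen O9, and the alkene carbons C2, with the chlorine, and C5, with the two methyl groups; at them C1-C2 and O9-C5 form, C2-C5 drops to a single bond, and C1-N7 goes from triple to double as drawn. At the transition state the labelled atoms bear about as much charge, signs aside, as at the reactant end of the path. In every 100 steps computed alike whose labelled atoms bear about as much charge, signs aside, at the transition state, acetonitrile in the conductor-like model lowers the barrier in 54, raises it in 13 and leaves it about the same in 33: this step belongs to the 33 with about the same barrier; in SMD acetonitrile leaves this step's barrier about the same.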